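`CO[c:6]1[cH:3][cH:7]o[cH:9]1.C/[CH:4]=[CH:1]/[N+](=O)[O-]`

Notes to self on the ring where everything happens. At the saddle point the reacting atoms C7, C3, C6, C9, C1 and C4 form a ring of six atoms, and the approach is endo. The two starting molecules are the methoxy-substituted furan `CO[c:6]1[cH:3][cH:7]o[cH:9]1` and the nitroalkene `C/[CH:4]=[CH:1]/[N+](=O)[O-]`. The product is the oxygen-bridged bicycle `CO[C:6]1=[CH:3][C@@H:7]2O[C@H:9]1[C@H:1]([N+](=O)[O-])[C@H:4]2C`.

Reading the bonds off the drawings: C7-C4 forms and C9-C1 forms, which ties the two carbons next to the ring oxygen to the two alkene carbons. C4 carries the methyl group and C1 carries the nitro group, so the nitro-bearing carbon ends up next to C9, the carbon adjacent to C6 with its methoxy group. Inside the old furan, C7-C3 drops to a single bond, C6-C9 drops to a single bond, and C3-C6 rises to a double bond. In the alkene, C4-C1 drops to a single bond.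

One convention to fix ahead of any energy: the level is B3LYP-D3(BJ)/def2-SVP in the gas phase and the energies are given in electronic energy, unless something else is named; a barrier is counted from the separated molecules. The saddle point and the minima on both sides were optimised there, and every other level is a single point on those structures.

Questions for this page. How high is the barrier at each of the other levels? Which way does each one shift it against the level of the optimisation, and by how much?

Barriers, one level after another. As the starting value the optimisation yields a barrier in electronic energy above the separated molecules at B3LYP-D3(BJ)/def2-SVP in the gas phase that comes to 9.3 kcal/mol. The next single point comes out with a barrier in electronic energy above the separated molecules at B3LYP/def2-SVP//B3LYP-D3(BJ)/def2-SVP in the gas phase that comes to 19.4 kcal/mol. With the other basis set I get a barrier in electronic energy above the separated molecules at B3LYP-D3(BJ)/6-31G(d)//B3LYP-D3(BJ)/def2-SVP in the gas phase that comes to 8.8 kcal/mol. Then comes a barrier in electronic energy above the separated molecules at M06-2X/def2-TZVP//B3LYP-D3(BJ)/def2-SVP in the gas phase that comes to 14.6 kcal/mol. Next in the row stands a barrier in electronic energy above the separated molecules at ωB97M-V/def2-TZVP//B3LYP-D3(BJ)/def2-SVP in the gas phase that comes to 14.7 kcal/mol. The remaining entry is a barrier in electronic energy above the separated molecules at ωB97X-D/6-311+G(d,p)//B3LYP-D3(BJ)/def2-SVP in the gas phase that comes to 14.2 kcal/mol.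

Reaction energies, for the two levels I use for comparison. The optimised minima give a reaction energy of -16.4 kcal/mol in electronic energy between the separate, relaxed molecules of the two sides at B3LYP-D3(BJ)/def2-SVP in the gas phase. The single points give a reaction energy of -16.7 kcal/mol in electronic energy between the separate, relaxed molecules of the two sides at M06-2X/def2-TZVP//B3LYP-D3(BJ)/def2-SVP in the gas phase.

Now the shifts, same order of levels. In electronic energy in the gas phase, the change from B3LYP-D3(BJ)/def2-SVP to B3LYP/def2-SVP//B3LYP-D3(BJ)/def2-SVP raises the barrier, counted from the separated molecules, by 10.1 kcal/mol. In electronic energy in the gas phase, the change from B3LYP-D3(BJ)/def2-SVP to B3LYP-D3(BJ)/6-31G(d)//B3LYP-D3(BJ)/def2-SVP moves the barrier, counted from the separated molecules, by 0.5 kcal/mol, which counts as about the same. In electronic energy in the gas phase, the change from B3LYP-D3(BJ)/def2-SVP to M06-2X/def2-TZVP//B3LYP-D3(BJ)/def2-SVP raises the barrier, counted from the separated molecules, by 5.3 kcal/mol. In electronic energy in the gas phase, the change from B3LYP-D3(BJ)/def2-SVP to ωB97M-V/def2-TZVP//B3LYP-D3(BJ)/def2-SVP raises the barrier, counted from the separated molecules, by 5.4 kcal/mol. In electronic energy in the gas phase, the change from B3LYP-D3(BJ)/def2-SVP to ωB97X-D/6-311+G(d,p)//B3LYP-D3(BJ)/def2-SVP raises the barrier, counted from the separated molecules, by 4.9 kcal/mol.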